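`CS[C:7](=[S:5])[O:6][C:8]1(COC(C)=O)CC[CH2:2]1`

C8 is a carbon of a four-membered ring, and it carries an acetoxymethyl group and O6. Next to it in the ring stands C2, a ring carbon with two hydrogens, one of them H2. O6 is bonded to C7, which also holds the thione sulfur S5 and a methylthio group. Drawn in full, the step is `CS[C:7](=[S:5])[O:6][C:8]1(COC(C)=O)CC[CH2:2]1>>CS[C:7]([SH:5])=[O:6].CC(=O)OC[C:8]1=[CH:2]CC1`. The step drawn here, read from left to right, is a Chugaev elimination.

H2 moves from C2 to S5: H2-C2 breaks and H2-S5 forms. C8-O6 breaks as well. C2-C8 rises to a double bond, which now sits inside the four-membered ring. O6-C7 rises to a double bond and C7-S5 drops to a single bond. At the transition state the reacting atoms form a ring of six atoms.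

The forecaster reasoned that tertiary C8 could carry partial positive charge as C8-O6 stretched, and that this would lower the barrier. The forecaster reasoned that the double bond inside the four-membered ring would be a poorer alkene than an open-chain one. It expected a barrier somewhat above that of a typical tertiary case. The forecaster reasoned that trading the thione for a carbonyl would pay, but that giving up a carbon-oxygen and a carbon-hydrogen bond for a weaker sulfur-hydrogen bond and a ring double bond would cost. It expected the reaction to end uphill.

So how high is the climb? Unless something else is named, an energy here is an electronic energy at ωB97M-V/def2-TZVP on geometries from B3LYP-D3(BJ)/def2-SVP in the gas phase and a barrier is counted from the reactant at its lowest located minimum. The calculation finds a barrier of 39.7 kcal/mol above the reactant at its lowest located minimum, in electronic energy at ωB97M-V/def2-TZVP//B3LYP-D3(BJ)/def2-SVP in the gas phase. The blind forecast of 36.0 kcal/mol for the barrier in electronic energy above the reactant at its lowest located minimum at ωB97M-V/def2-TZVP//B3LYP-D3(BJ)/def2-SVP in the gas phase turned out 3.7 kcal/mol too low.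

That is one way of quoting this saddle point. Adding the vibrational ground state gives a barrier of 35.5 kcal/mol above the reactant at its lowest located minimum, in electronic energy with zero-point energy at ωB97M-V/def2-TZVP//B3LYP-D3(BJ)/def2-SVP in the gas phase. The next step along brings a barrier of 35.6 kcal/mol above the reactant at its lowest located minimum, in enthalpy at ωB97M-V/def2-TZVP//B3LYP-D3(BJ)/def2-SVP in the gas phase. What goes into a rate is the gap between the saddle point and the reactant once the heat and entropy terms are counted in. Here the calculation has a barrier of 35.7 kcal/mol above the reactant at its lowest located minimum, in free energy (harmonic, 1 atm) at ωB97M-V/def2-TZVP//B3LYP-D3(BJ)/def2-SVP in the gas phase. Giving the low modes their own treatment yields a barrier of 35.5 kcal/mol above the reactant at its lowest located minimum, in free energy (low modes after Grimme, 1 atm) at ωB97M-V/def2-TZVP//B3LYP-D3(BJ)/def2-SVP in the gas phase. Changing the standard state yields a barrier of 35.7 kcal/mol above the reactant at its lowest located minimum, in free energy (harmonic, 1 M) at ωB97M-V/def2-TZVP//B3LYP-D3(BJ)/def2-SVP in the gas phase. With the low modes treated as before, the figure to carry away is a barrier of 35.5 kcal/mol above the reactant at its lowest located minimum, in free energy (low modes after Grimme, 1 M) at ωB97M-V/def2-TZVP//B3LYP-D3(BJ)/def2-SVP in the gas phase.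

Now the method. Level after level on the same structures (the saddle point and the minima on both sides, from B3LYP-D3(BJ)/def2-SVP), the barrier in electronic energy above the reactant at its lowest located minimum in the gas phase reads 31.0 kcal/mol at B3LYP-D3(BJ)/def2-SVP, 34.5 kcal/mol at PBE0-D3(BJ)/def2-TZVP, 38.0 kcal/mol at ωB97X-D/def2-TZVP and 39.7 kcal/mol at ωB97M-V/def2-TZVP. Starting from the first of these, in electronic energy in the gas phase, the change from B3LYP-D3(BJ)/def2-SVP to PBE0-D3(BJ)/def2-TZVP//B3LYP-D3(BJ)/def2-SVP raises the barrier, counted from the reactant at its lowest located minimum, by 3.5 kcal/mol. In electronic energy in the gas phase, the change from B3LYP-D3(BJ)/def2-SVP to ωB97X-D/def2-TZVP//B3LYP-D3(BJ)/def2-SVP raises the barrier, counted from the reactant at its lowest located minimum, by 7.0 kcal/mol.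

Now where the step leads. The path ends with a reaction energy of 8.6 kcal/mol between the minima at the two ends of the path, in electronic energy at ωB97M-V/def2-TZVP//B3LYP-D3(BJ)/def2-SVP in the gas phase. The same path also carries a reaction energy of 7.6 kcal/mol between the minima at the two ends of the path, in electronic energy at B3LYP-D3(BJ)/def2-SVP in the gas phase. The calculation then reports a reaction energy of 18.2 kcal/mol between the separate, relaxed molecules of the two sides, in electronic energy at ωB97M-V/def2-TZVP//B3LYP-D3(BJ)/def2-SVP in the gas phase. The blind forecast of 9.0 kcal/mol for the reaction energy in electronic energy between the separate, relaxed molecules of the two sides at ωB97M-V/def2-TZVP//B3LYP-D3(BJ)/def2-SVP in the gas phase turned out 9.2 kcal/mol too low.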